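Look at the molecule with me before anything moves. The reactant is `O[C:6](O)([OH:3])[O:5][CH2:2][CH3:4]`. The carbon C6 carries four oxygens: two hydroxyl groups that take no part, the hydroxyl oxygen O3 with its hydrogen H3, and the ether oxygen O5. On O5 hangs an ethyl group, the methylene carbon C2 and then the methyl carbon C4. What comes out? Three fragments: `O=C(O)O`, `C=O` and `C`.

Which bonds must change for that? C4-H3 forms. O3-H3 breaks, C6-O5 breaks, and C2-C4 breaks. C6-O3 rises to a double bond, and C2-O5 rises to a double bond as well. Count round the reacting atoms H3, O3, C6, O5, C2 and C4, and you have a ring of six atoms at the transition state.

What would somebody say who had only these drawings? The forecaster reasoned that C6, with its many oxygen lone pairs around it, would want to let go of O5. It expected O5 then to push electron density toward C2, so that the methyl group would be expelled. The forecaster thought that the loosened methyl carbon would only then pick up H3 from O3. So the heavy-atom cleavage at C6-O5 was expected to run ahead of the breaking of O3-H3. The forecaster pictured a path in two stages through one saddle point, with carbon-oxygen cleavage in one phase and carbon-carbon cleavage with the hydrogen transfer in the other. The forecaster argued that the transition state should therefore lie late. It also expected a very high barrier, since in the forecaster's view a methyl carbon should be a poor acceptor for hydrogen and the carbon-carbon bond should be strong.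

Now we walk along the path. Two conventions, so that you know what you are reading: bond orders are Wiberg bond orders in the IAO basis, and energies are given in electronic energy at B3LYP-D3(BJ)/def2-SVP in the gas phase, unless something else is named, and a barrier is counted from the minimum at the reactant end of the path.

Where is the top of the path? Keep your eye on H3 between O3 and C4, and on the two heavy-atom bonds on either side of O5. At the top, 53% into the stretch of the path in which the bonds change, the electronic energy at B3LYP-D3(BJ)/def2-SVP in the gas phase stands at 66.1 kcal/mol above the minimum at the reactant end of the path; C4-H3 is 1.39 Å long (bond order 0.37), O3-H3 is 1.23 Å long (0.42), C6-O5 is 1.92 Å long (0.33), C2-C4 is 2.04 Å long (0.47). For the climb itself the calculation gives a barrier in electronic energy above the minimum at the reactant end of the path at B3LYP-D3(BJ)/def2-SVP in the gas phase that comes to 66.1 kcal/mol. Beside it stands a barrier in electronic energy above the minimum at the reactant end of the path at ωB97M-V/def2-TZVP//B3LYP-D3(BJ)/def2-SVP in the gas phase that comes to 72.0 kcal/mol. On the height: the blind forecast of 62.0 kcal/mol for the barrier in electronic energy above the minimum at the reactant end of the path at B3LYP-D3(BJ)/def2-SVP in the gas phase came out 4.1 kcal/mol too low.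

How does that place on the path compare with what the drawings suggested? The blind forecast that the transition state would be late does not hold: judged by how far the bond changes have come, the transition state is central.

Do the four bonds go as one group or in separate phases? As for the shape of the path, the forecast that the path would run in two stages does not hold: along the path the bonds change in one stage. And the sequence of C6-O5 and O3-H3? The forecast that C6-O5 would change before O3-H3 along the path has the numbers leaning in its favour: the bond orders at the top put C6-O5 ahead, though the lead is not wide enough on every measure for a firm call.

Now go on toward the product end and look at how the three fragments stand to one another, with the former H3 sitting on C4. There, 97% into the stretch of the path in which the bonds change, the electronic energy at B3LYP-D3(BJ)/def2-SVP in the gas phase stands at 26.6 kcal/mol above the minimum at the reactant end of the path; C4-H3 is 1.09 Å long (bond order 0.88), O3-H3 is 1.79 Å long (0.05), C6-O5 is 2.23 Å long (0.06), C2-C4 is 2.48 Å long (0.05).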